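In `COC[C:9]1([C:1](=[O:3])[N-:2][Br:8])CCC1>>COC[C:9]1([N:2]=[C:1]=[O:3])CCC1.[Br-:8]`, three bonds have to change as drawn: C9-N2 forms, C9-C1 breaks and N2-Br8 breaks. C1-N2 rises to a double bond in the product. C9 leaves C1 and joins N2, taking its ring and its methoxymethyl group along. The formal negative charge stands on N2 in the reactant and on the departing Br8 in the products. The reactant carries a four-membered carbon ring, and the drawing shows that ring intact on both sides.

As drawn, from left to right, this step is a Hofmann rearrangement of an N-haloamide anion to an isocyanate and a halide ion.

So one saddle point lies between these two ends. How high is it, and in which kind of energy? Where does the count begin? Each answer below belongs to that same saddle point.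

Unless something else is named, an energy here is an electronic energy at ωB97M-V/def2-TZVP on geometries from B3LYP-D3(BJ)/ma-def2-SVP (with p functions on hydrogen) in a conductor-like polarizable continuum model of water and a barrier is counted from the reactant at its lowest located minimum; the geometries were optimised in that medium too. The calculation gives a barrier of 18.9 kcal/mol in electronic energy above the reactant at its lowest located minimum at ωB97M-V/def2-TZVP//B3LYP-D3(BJ)/ma-def2-SVP (with p functions on hydrogen) in a conductor-like polarizable continuum model of water.

What happens to that figure once the vibrations of the nuclei enter? Zero-point energy is the vibrational energy that a molecule retains even in its lowest vibrational state. With this term included, the saddle point stands at a barrier of 17.2 kcal/mol in electronic energy with zero-point energy above the reactant at its lowest located minimum at ωB97M-V/def2-TZVP//B3LYP-D3(BJ)/ma-def2-SVP (with p functions on hydrogen) in a conductor-like polarizable continuum model of water.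

The next kind of energy is enthalpy, and for it the computed value is a barrier of 17.5 kcal/mol in enthalpy above the reactant at its lowest located minimum at ωB97M-V/def2-TZVP//B3LYP-D3(BJ)/ma-def2-SVP (with p functions on hydrogen) in a conductor-like polarizable continuum model of water.

Free energy is the next question. The harmonic treatment yields a barrier of 16.3 kcal/mol in free energy (harmonic, 1 atm) above the reactant at its lowest located minimum at ωB97M-V/def2-TZVP//B3LYP-D3(BJ)/ma-def2-SVP (with p functions on hydrogen) in a conductor-like polarizable continuum model of water.

What does the treatment of the low modes do? The scheme after Grimme yields a barrier of 16.7 kcal/mol in free energy (low modes after Grimme, 1 atm) above the reactant at its lowest located minimum at ωB97M-V/def2-TZVP//B3LYP-D3(BJ)/ma-def2-SVP (with p functions on hydrogen) in a conductor-like polarizable continuum model of water.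

And the standard state? For the harmonic treatment, the molar state yields a barrier of 16.3 kcal/mol in free energy (harmonic, 1 M) above the reactant at its lowest located minimum at ωB97M-V/def2-TZVP//B3LYP-D3(BJ)/ma-def2-SVP (with p functions on hydrogen) in a conductor-like polarizable continuum model of water. For the scheme after Grimme, the molar state yields a barrier of 16.7 kcal/mol in free energy (low modes after Grimme, 1 M) above the reactant at its lowest located minimum at ωB97M-V/def2-TZVP//B3LYP-D3(BJ)/ma-def2-SVP (with p functions on hydrogen) in a conductor-like polarizable continuum model of water.

From where is the count made? The step starts from one molecule, the anion `COCC1(C(=O)[N-]Br)CCC1`, and the minimum at the reactant end of the path is a starting point of its own. The calculation has a barrier of 18.9 kcal/mol in electronic energy above the minimum at the reactant end of the path at ωB97M-V/def2-TZVP//B3LYP-D3(BJ)/ma-def2-SVP (with p functions on hydrogen) in a conductor-like polarizable continuum model of water.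

Where does the step lead? Its products are the isocyanate `COCC1(N=C=O)CCC1` and the halide ion `[Br-]`.

The step has a reaction energy of -41.1 kcal/mol in electronic energy between the minima at the two ends of the path at ωB97M-V/def2-TZVP//B3LYP-D3(BJ)/ma-def2-SVP (with p functions on hydrogen) in a conductor-like polarizable continuum model of water.

The path shows a reaction energy of -44.6 kcal/mol in electronic energy between the minima at the two ends of the path at B3LYP-D3(BJ)/ma-def2-SVP (with p functions on hydrogen) in a conductor-like polarizable continuum model of water.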